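When a diazo ester meets an alkyne that carries a furan ring, which alkyne carbon ends up bonded to the carbon that bears the ester group?

You have the two partners in front of you: the diazo ester `CC[C:1](C(=O)OC)=[N+:5]=[N-:2]` and the alkyne `c1coc([C:7]#[CH:3])c1`. In the diazo ester, C1 carries an ethyl group and the ester group, N5 is the middle nitrogen and N2 the terminal one. In the alkyne, C7 bears the furan ring and C3 bears the hydrogen.

What can these atoms do? C1 and N2 each take a new bond to one alkyne carbon, so a ring of five atoms closes: C1, N5, N2, C3 and C7. There are two ways to pair them. On the substituted carbon at nitrogen path, C1-C3 and N2-C7 form, as drawn in `CC[C:1](C(=O)OC)=[N+:5]=[N-:2].c1coc([C:7]#[CH:3])c1>>CC[C@@:1]1(C(=O)OC)[N:5]=[N:2][C:7](c2ccco2)=[CH:3]1`. On the substituted carbon at carbon path, C1-C7 and N2-C3 form, as drawn in `CC[C:1](C(=O)OC)=[N+:5]=[N-:2].c1coc([C:7]#[CH:3])c1>>CC[C@:1]1(C(=O)OC)[N:5]=[N:2][CH:3]=[C:7]1c1ccco1`. The names tell you where C7, the substituted alkyne carbon, lands: on nitrogen in one product, on carbon in the other. Notice that the same atoms are in play on both paths, and only the pairing differs. In each product C1-N5 drops to a single bond, and the triple bond between C3 and C7 is drawn double.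

So you have three questions. How long are the new bonds at each transition state? How high is each barrier? And what separates the two saddle points?

Take the geometry. In both transition states the reacting atoms form a ring of five atoms, and both are s-trans at the carbonyl group on C1. Begin with the path that bonds C7 to nitrogen. Its optimised saddle point has lengths of 2.19 Å for C1-C3 and 2.33 Å for N2-C7 at the transition state of the substituted carbon at nitrogen path. Now the path that bonds C7 to carbon. Here the calculation locates a saddle point with lengths of 2.34 Å for C1-C7 and 2.12 Å for N2-C3 at the transition state of the substituted carbon at carbon path.

How high are the barriers, then? Energies are given in electronic energy at ωB97M-V/def2-TZVP//B3LYP-D3(BJ)/def2-SVP in the gas phase and a barrier is counted from the separated molecules, unless something else is named. Set the two saddle points side by side: from the substituted carbon at nitrogen path to the substituted carbon at carbon path the barrier in electronic energy above the separated molecules at ωB97M-V/def2-TZVP//B3LYP-D3(BJ)/def2-SVP in the gas phase goes up by 2.4 kcal/mol, from 14.8 kcal/mol to 17.2 kcal/mol. What is the verdict? The substituted carbon at nitrogen path is favoured over the substituted carbon at carbon path, of the paths computed.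

What sets the two transition states apart? You need one convention for the next steps: the bond orders are of Wiberg's kind, in the IAO basis and the charges are IAO charges, at B3LYP-D3(BJ)/def2-SVP. Where do the saddle points stand on their paths? The transition state is early in both paths. And on the path that bonds C7 to carbon, which of C1-C7 and N2-C3 has come further? N2-C3 and C1-C7 are about equally far along at the transition state of the substituted carbon at carbon path.

Now go through the charges, atom by atom. The two paths are about the same in the charge on C1 and the charge on N2, all at the transition state. What about the two alkyne carbons, which change partners between the paths? The calculation assigns -0.23 e on C3 at the transition state of the substituted carbon at nitrogen path and -0.08 e on C7. On the other path you find -0.21 e on C3 at the transition state of the substituted carbon at carbon path and -0.08 e on C7.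

Then you can turn to the two rings that you met at the start. The reaction energy in electronic energy between the separate, relaxed molecules of the two sides at ωB97M-V/def2-TZVP//B3LYP-D3(BJ)/def2-SVP in the gas phase on the substituted carbon at carbon path, -52.8 kcal/mol, is lower than that on the substituted carbon at nitrogen path, -51.4 kcal/mol.

A last comparison of the two barriers remains: the barrier in electronic energy above the separated molecules at B3LYP-D3(BJ)/def2-SVP in the gas phase on the substituted carbon at nitrogen path, 11.2 kcal/mol, is lower than that on the substituted carbon at carbon path, 12.7 kcal/mol.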